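`C[CH:8](O)[CH:6](N)[NH:4][CH3:5]`

Three bonds have to be made or broken here, C8-H5, C6-C8 and C5-H5, and the labelled reaction names their atoms: `C[CH:8](O)[CH:6](N)[NH:4][CH3:5]>>N[CH-:6][NH+:4]=[CH2:5].C[CH2:8]O`. This step is classed by the bonds that change in it: a carbon-hydrogen bond forms, a carbon-carbon bond breaks, a carbon-hydrogen bond breaks and a carbon-nitrogen single bond becomes a double bond; the other members are steps that start from one molecule, taken from two public data sets and computed anew, that share this pattern. For the class it counts which bonds change and which of them share an atom, nothing else in the molecule; no member has more than 10 non-hydrogen atoms.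

What is the starting molecule? It is a single open chain, `C[CH:8](O)[CH:6](N)[NH:4][CH3:5]`. C8 bears a methyl group, a hydroxyl group and one hydrogen, and it is bonded to C6. C6 bears an amino group and one hydrogen, and it is bonded to N4. N4 bears one hydrogen and the methyl carbon C5, and H5 is one of the three hydrogens on C5.

Which bonds change, and between which atoms? C6-C8 breaks, and the chain parts into two molecules. C5-H5 breaks and C8-H5 forms, which places H5 on C8.

What do the two products bear? One is ethanol, `CCO`. The other is `N[CH-:6][NH+:4]=[CH2:5]`. New in it is a double bond from N4 to the methylene end C5. N4 carries a formal positive charge and C6 a formal negative charge.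

Both barriers count from the minimum at the reactant end of the path, at B3LYP-D3(BJ)/def2-SVP in the gas phase, with geometries and harmonic frequencies of that level; in this class one molecule passes through the saddle point. Vibrations keep half a quantum each even at absolute zero: the zero-point energy; its change on the way to the saddle point goes into the barrier. With zero-point energy the barrier of this step reads 63.6 kcal/mol, in electronic energy 68.6 kcal/mol: they differ by the correction, -5.0 kcal/mol. In the 69 steps counted for this class the median correction is -5.8 kcal/mol, four in five from -6.5 kcal/mol to -4.4 kcal/mol; this step's correction lies inside that range. With only the electronic barrier of a further step in hand: take off 5.8 kcal/mol, keep 1.4 kcal/mol as margin; at least four of five counted steps lay inside. 68.6 kcal/mol less 5.8 kcal/mol leaves 62.8 kcal/mol; computed: 63.6 kcal/mol; the gap, 0.8 kcal/mol, lies inside the margin. B3LYP-D3(BJ)/def2-SVP puts this step's electronic barrier too low: on the same geometries ωB97M-V/def2-TZVP gives 77.4 kcal/mol.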